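Notes to self on the acyl shift in `C[C:5](=O)[O:6][C:3](N)=[C:1](C)C`, which ends as `C[C:5](=O)[C:1](C)(C)[C:3](N)=[O:6]`.

Start with what sits where. C5 is the acetyl carbon: it bears a methyl group, a carbonyl oxygen, and O6. O6 bridges C5 and C3. C3 bears the amino group and is doubly bonded to C1. C1 bears two methyl groups. In the product C5 is attached to C1, so C1 has four carbon neighbours, and C3 is an amide carbon with O6 as its carbonyl oxygen. Reading the bonds: C5-C1 forms and C5-O6 breaks. C3-O6 rises to a double bond, and C3-C1 drops to a single bond. The reacting atoms C1, C3, O6 and C5 make a ring of four atoms at the transition state.

What would one expect from the drawing alone? The forecaster reasoned that the amino group on C3 pushes electron density through the double bond onto C1. It reasoned that C1 would therefore act as a carbon nucleophile toward the acetyl carbon. The forecaster pictured C1 reaching toward C5 at the start, and it thought that O6 would let go only once the new carbon-carbon bond was largely built. From that it expected a single transition state on a path running in two stages, with the carbon-carbon bond changing ahead of the carbon-oxygen bond. The forecaster argued that the four-membered geometry, the partly spent conjugation of the amino group and the making of a quaternary carbon should all cost energy. It also reasoned that the exchange of ester and enamine for amide and ketone should release energy, so that the transition state would sit midway.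

Conventions before any numbers: the level is B3LYP-D3(BJ)/def2-SVP in the gas phase and the energies are given in electronic energy, unless something else is named; a barrier is counted from the minimum at the reactant end of the path. Also, the bond orders are of Wiberg's kind, in the IAO basis.

Now walk the path from the reactant end. The thing to watch is the distance from C1 to C5 against the length of the ester linkage. The calculation gives a point on the way up: at 25% of the stretch of the path in which the bonds change the electronic energy at B3LYP-D3(BJ)/def2-SVP in the gas phase is 18.6 kcal/mol above the minimum at the reactant end of the path, with C5-C1 at 2.52 Å (bond order 0.06), C5-O6 at 1.43 Å (0.88).

Where is the top? According to the calculation, the transition state comes at 55% of the stretch of the path in which the bonds change. On the placement: the blind forecast that the transition state would be central holds: judged by how far the bond changes have come, the transition state is central.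

How high is it? The calculation gives a barrier of 30.3 kcal/mol in electronic energy above the minimum at the reactant end of the path at B3LYP-D3(BJ)/def2-SVP in the gas phase. The single-point check on the same geometry gives a barrier of 32.1 kcal/mol in electronic energy above the minimum at the reactant end of the path at ωB97M-V/def2-TZVP//B3LYP-D3(BJ)/def2-SVP in the gas phase. On the height: the blind forecast of 33.0 kcal/mol for the barrier in electronic energy above the minimum at the reactant end of the path at B3LYP-D3(BJ)/def2-SVP in the gas phase came out 2.7 kcal/mol too high.

Past the top, look again at the same two distances and their bond orders. On the product side of the calculated path, at 74% of the stretch of the path in which the bonds change the electronic energy at B3LYP-D3(BJ)/def2-SVP in the gas phase is 19.7 kcal/mol above the minimum at the reactant end of the path, with C5-C1 at 1.89 Å (bond order 0.66), C5-O6 at 1.96 Å (0.23).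

Which bond moves when? The calculation locates the midpoints: C5-C1 reaches half of its change at 61% of the stretch of the path in which the bonds change, and C5-O6 reaches half of its change at 58% of that stretch. On the sequence: the blind forecast that C5-C1 would change before C5-O6 along the path stays open: the calculation does not settle it. On the shape of the path: the forecast that the path would run in two stages does not hold: along the path the bonds change in one stage.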